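Question: which bonds change in the step `C=C(C)[CH-:3][NH+:4]=[CH2:7].O[CH3:9]>>C=C(C)[CH2:3][NH:4][CH2:7][CH2:9]O`, and what does its barrier come to in two kinds of calculation? As drawn, C3 carries an isopropenyl group, one hydrogen and a formal negative charge; it is bonded to N4, which carries one hydrogen and a formal positive charge, and N4 is double-bonded to C7, a methylene end. In this step a carbon-carbon bond forms, a carbon-hydrogen bond forms, a carbon-hydrogen bond breaks and a carbon-nitrogen double bond becomes a single bond; the steps of its class, steps that start from two molecules, taken from a public data set and computed anew, all share this pattern of bonds between the same elements. For the class it counts which bonds change and which of them share an atom, nothing else in the molecules; no member has more than 9 non-hydrogen atoms. The charged molecule offers the three-atom unit of C3, N4 and C7, which holds both formal charges. Its partner is methanol, where C9 is the methyl carbon, bearing the hydroxyl group and three hydrogens, one of them H9. The C9-H9 bond breaks and the new C3-H9 bond forms at the carbon with the negative charge. In the same step the C9-C7 bond forms at the methylene end, and C7-N4 drops to a single bond. At the saddle point the reacting atoms form a ring of five atoms: C3, N4, C7, C9 and H9. The product `C=C(C)[CH2:3][NH:4][CH2:7][CH2:9]O` is a neutral secondary amine and alcohol: C3 now bears two hydrogens, N4 has lost its formal charge, and C7 bears the new carbon neighbour C9.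
Geometries from B3LYP-D3(BJ)/def2-SVP; on them electronic energies in the gas phase, barriers from the separated molecules. 40.3 kcal/mol at B3LYP-D3(BJ)/def2-SVP, 41.4 kcal/mol at ωB97M-V/def2-TZVP: this step's barrier moves by +1.1 kcal/mol between the two. For that change the class's median is +3.3 kcal/mol over 54 steps computed alike; eight of ten lie between +0.2 kcal/mol and +5.4 kcal/mol; this step lies inside that span. A next step of this class computed alike: its barrier at B3LYP-D3(BJ)/def2-SVP plus the class's median, give or take 3.1 kcal/mol, is what to expect at ωB97M-V/def2-TZVP: it held in eight of ten or more of these steps. If nothing is added, this step's barrier at B3LYP-D3(BJ)/def2-SVP is 1.1 kcal/mol off the one at ωB97M-V/def2-TZVP; the sum with the median, 43.6 kcal/mol, is 2.2 kcal/mol off, within the allowance; for this one step adding the median widens the miss. This step is one of the 54 steps counted.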